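Notes for later, one step only. At the reactant end sits `CCS[S@@](C)=O`, labelled `C[CH2:9][S:2][S@@:6](C)=[O:5]`. Going through it atom by atom: C9 is the methylene carbon of an ethyl group, and it carries H9, one further hydrogen, a methyl group and S2. S2 is joined to C9 and to S6. S6 carries a methyl group and is drawn with a double bond to O5. The whole change as drawn is `C[CH2:9][S:2][S@@:6](C)=[O:5]>>C[CH:9]=[S:2].C[S:6][OH:5]`. On the right stand `C[CH:9]=[S:2]`, where C9 and S2 share a double bond, and `C[S:6][OH:5]`, where O5 carries the former H9 and is still joined to S6.

As drawn, from left to right, this step is a syn elimination of a thiosulfinate over five centres, giving a thiocarbonyl compound and a sulfenic acid.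

Going by the drawing, H9-O5 forms, H9-C9 breaks and S2-S6 breaks. Beside these, C9-S2 rises to a double bond and S6-O5 drops to a single bond. The reacting atoms form a ring of five atoms at the transition state. Walking round that ring: H9 to C9, C9 to S2, S2 to S6, S6 to O5, and O5 back to H9. Still open: the place of the transition state, the height of the barrier, and the order in which the bonds change.

The level is B3LYP-D3(BJ)/def2-SVP in the gas phase and the energies are given in electronic energy, unless something else is named; a barrier is counted from the minimum at the reactant end of the path. The bond orders are of Wiberg's kind, in the IAO basis.

The atoms to watch are H9, C9 and O5, and the bond to watch beside them is S2-S6. At 25% of the stretch of the path in which the bonds change the electronic energy at B3LYP-D3(BJ)/def2-SVP in the gas phase is 7.5 kcal/mol above the minimum at the reactant end of the path, with H9-O5 at 1.67 Å (bond order 0.12), H9-C9 at 1.12 Å (0.81), S2-S6 at 2.51 Å (0.61).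

Where does the transition state lie? The transition state comes at 51% of the stretch of the path in which the bonds change. And how do H9-O5, H9-C9 and S2-S6 stand at that point? At 51% of the stretch of the path in which the bonds change the electronic energy at B3LYP-D3(BJ)/def2-SVP in the gas phase is 16.3 kcal/mol above the minimum at the reactant end of the path, with H9-O5 at 1.22 Å (bond order 0.46), H9-C9 at 1.38 Å (0.42), S2-S6 at 2.60 Å (0.40). How far have these bonds gone by bond order? The three forming and breaking bonds have made 54% of their change in bond order at the transition state, on average: by that measure (under 40% early, over 60% late) it is central; where it lies on the way, in per cent of the stretch, is another measure.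

How high is the barrier? The calculation gives a 16.3 kcal/mol barrier in electronic energy above the minimum at the reactant end of the path at B3LYP-D3(BJ)/def2-SVP in the gas phase. Right beside it goes a 27.3 kcal/mol barrier in electronic energy above the minimum at the reactant end of the path at ωB97M-V/def2-TZVP//B3LYP-D3(BJ)/def2-SVP in the gas phase.

Do H9-C9 and H9-O5 change together or one after the other? Along the path H9-C9 and H9-O5 change together. And how do those two compare at the transition state? H9-C9 and H9-O5 are about equally far along at the transition state. Where along the stretch does S2-S6 reach the midpoint of its change? S2-S6 reaches half of its change at 50% of the stretch of the path in which the bonds change. Along the path the bonds change in one stage.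

Beyond the transition state, look again at H9-O5, H9-C9 and S2-S6. At 98% of the stretch of the path in which the bonds change the electronic energy at B3LYP-D3(BJ)/def2-SVP in the gas phase is 8.7 kcal/mol above the minimum at the reactant end of the path, with H9-O5 at 0.99 Å (bond order 0.79), H9-C9 at 1.94 Å (0.07), S2-S6 at 2.87 Å (0.15). The step as a whole carries a reaction energy in electronic energy between the minima at the two ends of the path at B3LYP-D3(BJ)/def2-SVP in the gas phase that comes to 7.7 kcal/mol. A basis as small as def2-SVP describes oxidised sulfur poorly. On the same geometries the more reliable ωB97M-V/def2-TZVP gives this step a reaction energy of +16.2 kcal/mol.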